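The reactant is an open chain: an aldimine at one end, then a carbon with a hydroxyl group, a methylene, a carbon with a primary amine, and a hydroxymethyl group at the other end.

`[H]/[N:9]=[CH:3]/C(O)C[CH:8]([NH2:2])[CH2:5]O>>[H]/[N:2]=[CH:8]/CC(O)[CH:3]([NH2:9])[CH2:5]O`

In the drawn step C5-C3 and N9-H2 form, while C8-C5 and N2-H2 break. The reacting atoms close a ring of six atoms at the transition state.

The Wiberg bond orders (IAO basis, at B3LYP-D3(BJ)/def2-SVP) of the bonds that change, each at the reactant end of the path, at the transition state and at the product end: C5-C3 0.00, 0.41, 0.98; N9-H2 0.04, 0.34, 0.93; C8-C5 0.97, 0.31, 0.00; N2-H2 0.88, 0.57, 0.00; C8-N2 1.02, 1.50, 1.98; C3-N9 1.98, 1.49, 1.02.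

C8-C5 ties the hydroxymethyl group to the amine-bearing carbon, and N9-H2 is the new bond from the imine nitrogen to the amine hydrogen; the calculation finds that at the transition state C8-C5, which breaks, has gone through 68% of its change in bond order, the most among the bonds that form or break, and N9-H2, which forms, through 33%, the least.

The transition state has a single imaginary frequency of 949i cm-1; of the stretching of the four forming and breaking bonds in that mode N9-H2 makes up the largest share, 59%.

Again reactant end, transition state, product end of the path: the named atoms' IAO charges, at B3LYP-D3(BJ)/def2-SVP, in e: C5 -0.04, -0.18, -0.04; C8 0.00, 0.06, 0.06; N2 -0.57, -0.43, -0.42; H2 0.24, 0.25, 0.23; N9 -0.41, -0.52, -0.55; C3 0.06, 0.02, -0.01.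

C5 is the carbon of the hydroxymethyl group, the one that changes its carbon neighbour from C8 to C3, and of the three places it is at the transition state that C5 is most negative: by 0.14 e against the reactant end of the path, by 0.14 e against the product end.

N2 is the nitrogen of the primary amine, drawn as an imine nitrogen on the product side, and on the way to the transition state N2 has become more positive by 0.14 e: the largest such shift among the named atoms.

Added up over the changing bonds that end at one atom, the Wiberg orders at the reactant end of the path, at the transition state and at the product end come to: C5 (C5-C3 and C8-C5): 0.97, 0.72, 0.98, lowest at the transition state; N2 (N2-H2 and C8-N2): 1.90, 2.07, 1.98, at the transition state neither lowest nor highest by as much as 0.10.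

Of every 100 named atoms, in the steps computed for this set as this one was, that have two or more changing bonds and are more negative at the transition state than at either end of the path, the sum of these bonds' orders is lowest at the transition state, by 0.10 or more against both ends, in 95, neither lowest nor highest by that much in 5, and highest in 0; C5 is one of the 95 with the lowest sum at the transition state.

For this transfer of the hydroxymethyl group from C8 to C3, the computed path has a barrier in electronic energy above the minimum at the reactant end of the path at ωB97M-V/def2-TZVP//B3LYP-D3(BJ)/def2-SVP in the gas phase that comes to 74.8 kcal/mol.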